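The diene `CO/[CH:3]=[CH:1]/[CH:2]=[CH:5]/C` has two unlike ends. C3 carries a methoxy group and C5 carries a methyl group, while C1 and C2, the two inner carbons of the chain, bear only hydrogen. The aldehyde `FC(F)[CH:7]=[O:4]` has a difluoromethyl group on its carbonyl carbon C7, and O4 is the carbonyl oxygen, bonded to C7 alone.

Which atom of the carbonyl goes to which end of the diene? Two answers are open. One joins C7 to C5 and O4 to C3, so that C5-C7 and C3-O4 form, as drawn in `CO/[CH:3]=[CH:1]/[CH:2]=[CH:5]/C.FC(F)[CH:7]=[O:4]>>CO[C@H:3]1[CH:1]=[CH:2][C@@H:5](C)[C@H:7](C(F)F)[O:4]1`. The other joins C7 to C3 and O4 to C5, so that C3-C7 and C5-O4 form, as drawn in `CO/[CH:3]=[CH:1]/[CH:2]=[CH:5]/C.FC(F)[CH:7]=[O:4]>>CO[C@H:3]1[CH:1]=[CH:2][C@@H:5](C)[O:4][C@@H:7]1C(F)F`. Either way a ring of six atoms closes, C1-C2 rises to a double bond, and C1-C3, C2-C5 and C7-O4 drop to single bonds.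

Each of these two pairings has two paths, which make the same bonds and go by different names. Path 2 is exo and leads to `CO[C@H:3]1[CH:1]=[CH:2][C@@H:5](C)[C@H:7](C(F)F)[O:4]1`, and path 1 is endo and leads to `CO[C@H:3]1[CH:1]=[CH:2][C@@H:5](C)[C@@H:7](C(F)F)[O:4]1`; both join C7 to C5. Path 4 is exo and leads to `CO[C@H:3]1[CH:1]=[CH:2][C@@H:5](C)[O:4][C@@H:7]1C(F)F`, and path 3 is endo and leads to `CO[C@H:3]1[CH:1]=[CH:2][C@@H:5](C)[O:4][C@H:7]1C(F)F`; both join C7 to C3.

The forecaster reasoned that the lone pair of the methoxy group would push electron density along the chain and make C5 the most nucleophilic carbon. It reasoned that C3 would be the site best able to accept the oxygen. The forecaster thought that the difluoromethyl group would make C7 strongly electrophilic. The forecaster expected that C5 would pair with C7 and O4 with C3, as in paths 1 and 2. The opposite pairing of paths 3 and 4 should work against that polarization. The forecaster expected that the barriers would rise in the sequence path 1, path 2, path 3, path 4.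

What follows is electronic energy at ωB97M-V/def2-TZVP on geometries from B3LYP-D3(BJ)/def2-SVP in the gas phase, with each barrier counted from the separated molecules, wherever nothing else is named. The blind forecast that the barriers would rise in the order path 1, path 2, path 3 and path 4 holds: in rising order of the barrier in electronic energy above the separated molecules at ωB97M-V/def2-TZVP//B3LYP-D3(BJ)/def2-SVP in the gas phase: path 1, 12.6 kcal/mol; path 2, 15.2 kcal/mol; path 3, 20.5 kcal/mol; path 4, 22.2 kcal/mol.

What do the four transition states look like? Bond orders are Wiberg bond orders in the IAO basis and charges are IAO charges, at B3LYP-D3(BJ)/def2-SVP. At each of them the reacting atoms form a ring of six atoms.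

Path 2 has C5-C7 at 2.05 Å and C3-O4 at 2.13 Å at the transition state of path 2. At the transition state of path 2, C3-O4 is less advanced than C5-C7, and the transition state of path 2 is early. Path 4 shows C3-C7 at 2.09 Å and C5-O4 at 1.98 Å at the transition state of path 4, and the transition state of path 4 is central. Path 1 comes to C5-C7 at 2.00 Å and C3-O4 at 2.17 Å at the transition state of path 1. At the transition state of path 1, C3-O4 is less advanced than C5-C7, and the transition state of path 1 is early. Path 3 shows C3-C7 at 2.03 Å and C5-O4 at 2.00 Å at the transition state of path 3, and the transition state of path 3 is central.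

Now the two paths that share the pairing of C5 with C7. Path 1 is favoured over path 2, of the paths computed. For this pair, the barrier in electronic energy above the separated molecules at ωB97M-V/def2-TZVP//B3LYP-D3(BJ)/def2-SVP in the gas phase of path 2 lies 2.6 kcal/mol above that of path 1.

What does the carbonyl carbon carry on each path? The exo paths have 0.11 e on C7 at the transition state of path 2 and 0.08 e on C7 at the transition state of path 4. The endo paths have 0.14 e on C7 at the transition state of path 1 and 0.09 e on C7 at the transition state of path 3.

Does the charge on C7 at the transition state go along with the barrier here?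

Among the four paths, in every pair that differs in both, the lower barrier in electronic energy above the separated molecules at ωB97M-V/def2-TZVP//B3LYP-D3(BJ)/def2-SVP in the gas phase goes with the more positive charge on C7 at the transition state; in two further pairs the barrier differs though that charge does not.

Now the reaction energies. In the calculation, in rising order of the reaction energy in electronic energy between the separate, relaxed molecules of the two sides at ωB97M-V/def2-TZVP//B3LYP-D3(BJ)/def2-SVP in the gas phase: path 2, -36.4 kcal/mol; path 1, -34.6 kcal/mol; path 3, -29.9 kcal/mol; path 4, -28.3 kcal/mol.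

Does the reaction energy go along with the barrier here?

Among the four paths, in five of the six pairs that differ in both, the lower barrier in electronic energy above the separated molecules at ωB97M-V/def2-TZVP//B3LYP-D3(BJ)/def2-SVP in the gas phase goes with the lower reaction energy between the separate, relaxed molecules of the two sides, in the other one with the higher.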